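The groups at the reacting atoms can be read straight from the drawing: `Fc1ccccc1/[CH:5]=[CH:3]\[CH2:9][SiH3:8]>>Fc1ccccc1[C@@H:5]([CH:3]=[CH2:9])[SiH3:8]`. As drawn, from left to right, this step is a 1,3-silyl shift of an allylsilane. In the reactant, C5 carries a benzene ring, one hydrogen and a double bond to C3. The ring has a single fluorine, on the carbon adjacent to the ring carbon joined to C5. C3 carries one hydrogen and is joined to C9, a methylene carbon. C9 carries the silyl group: Si8 with its three hydrogens. As drawn, the double bond is cis, with the fluorinated ring and C9 on the same side of C5-C3. The three carbons C5, C3 and C9 form a chain, with the fluorinated ring on the C5 end and silicon on the C9 end. Beyond these two groups, the chain carries hydrogens alone, and no atom in the drawing has a formal charge.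

Between reactant and product, Si8-C9 breaks and Si8-C5 forms, so the silyl group is bound to the opposite end of the chain. C3-C5 drops to a single bond, and C9-C3 rises to a double bond. The new double bond makes C3 and C9 a vinyl group with a terminal methylene end. C5 now bears four different groups: hydrogen, the fluorinated ring, the silyl group and the vinyl group. It is a stereocentre, drawn with one definite configuration. Si8 still has its three hydrogens, and the fluorinated ring is drawn the same on both sides of the arrow.

Gas phase, electronic energies, barriers from the reactant at its lowest located minimum; the geometries come from B3LYP-D3(BJ)/def2-SVP. From M06-2X/def2-TZVP to ωB97M-V/def2-TZVP this step's barrier goes from 46.4 kcal/mol to 48.3 kcal/mol: by +1.9 kcal/mol. Eight of ten of the 135 steps of its class computed alike show a move between +1.1 kcal/mol and +2.0 kcal/mol, with a median of +1.6 kcal/mol: this step lies inside that span. In eight of ten or more of these steps the class's median, added to the barrier at M06-2X/def2-TZVP, gave the barrier at ωB97M-V/def2-TZVP to within 0.5 kcal/mol: on a next step of the class computed alike allow for that much. For this step too the sum came within the allowance: 48.0 kcal/mol, 0.3 kcal/mol from its barrier at ωB97M-V/def2-TZVP; taken as it is, the barrier at M06-2X/def2-TZVP misses that at ωB97M-V/def2-TZVP by 1.9 kcal/mol; this step is one of the 135 steps counted.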